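`CC(=O)[N-:8]/[N+:9](C)=[N:7]/C(F)(F)F.C[CH:3]=[CH2:2]`

An acetyl group sits on N8, which carries the negative charge. The central N9 carries the positive charge and a methyl group, and N7, doubly bonded to N9, bears a trifluoromethyl group. In the alkene a methyl group sits on C3, while C2 is a methylene end. Drawn whole, the step is `CC(=O)[N-:8]/[N+:9](C)=[N:7]/C(F)(F)F.C[CH:3]=[CH2:2]>>CC(=O)[N:8]1[N:9](C)[N:7](C(F)(F)F)[C@@H:3](C)[CH2:2]1`.

As drawn, from left to right, this step is a 1,3-dipolar cycloaddition of an azimine to an alkene.

Which bonds change? N7-C3 and N8-C2 form as new bonds, N7-N9 drops to a single bond, and C3-C2 drops to a single bond. The drawn product holds a five-membered ring of N8, N9, N7, C3 and C2.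

How high should the climb be? The forecaster reasoned that the acetyl group would spread the charge on N8 and that the trifluoromethyl group would pull density from N7. It reasoned that this should stabilise the dipole and lower its frontier orbitals. The forecaster expected a mediocre orbital match with a weakly electron-rich alkene, and it expected a barrier somewhat above that of an unsubstituted dipole with a simple alkene.

How far downhill should the step run? The forecaster reasoned that two strong carbon-nitrogen single bonds would replace a carbon-carbon pi bond and a weak nitrogen-nitrogen pi bond. It expected some cost from lone-pair repulsion between adjacent nitrogens, from a disturbed amide and from the dipole's lost delocalization. The forecaster still expected a markedly exothermic balance.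

What does the climb come to? Energies are given in electronic energy at ωB97M-V/def2-TZVP//B3LYP-D3(BJ)/def2-SVP in the gas phase, unless something else is named, and a barrier is counted from the separated molecules. The transition state computed for this step is the endo one. The calculation finds a 13.6 kcal/mol barrier in electronic energy above the separated molecules at ωB97M-V/def2-TZVP//B3LYP-D3(BJ)/def2-SVP in the gas phase. The blind forecast of 21.0 kcal/mol for the barrier in electronic energy above the separated molecules at ωB97M-V/def2-TZVP//B3LYP-D3(BJ)/def2-SVP in the gas phase was 7.4 kcal/mol too high.

Which number belongs to each kind of energy? Next on the ladder stands a 15.4 kcal/mol barrier in electronic energy with zero-point energy above the separated molecules at ωB97M-V/def2-TZVP//B3LYP-D3(BJ)/def2-SVP in the gas phase. Enthalpy gives a 14.5 kcal/mol barrier in enthalpy above the separated molecules at ωB97M-V/def2-TZVP//B3LYP-D3(BJ)/def2-SVP in the gas phase. The free energy of activation is the free energy of the saddle point minus that of the separated molecules at a chosen temperature and standard state. For this step the saddle point stands at a 28.7 kcal/mol barrier in free energy (harmonic, 1 atm) above the separated molecules at ωB97M-V/def2-TZVP//B3LYP-D3(BJ)/def2-SVP in the gas phase. The low modes after Grimme give a 28.8 kcal/mol barrier in free energy (low modes after Grimme, 1 atm) above the separated molecules at ωB97M-V/def2-TZVP//B3LYP-D3(BJ)/def2-SVP in the gas phase. The other standard state gives a 26.8 kcal/mol barrier in free energy (harmonic, 1 M) above the separated molecules at ωB97M-V/def2-TZVP//B3LYP-D3(BJ)/def2-SVP in the gas phase and a 26.9 kcal/mol barrier in free energy (low modes after Grimme, 1 M) above the separated molecules at ωB97M-V/def2-TZVP//B3LYP-D3(BJ)/def2-SVP in the gas phase.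

What do other levels give on the same structures? On the geometries optimised at B3LYP-D3(BJ)/def2-SVP, the saddle point's and those of the minima on both sides, the barrier in electronic energy above the separated molecules in the gas phase comes to 5.6 kcal/mol at B3LYP-D3(BJ)/def2-SVP, 4.6 kcal/mol at B3LYP-D3(BJ)/6-31G(d), 11.6 kcal/mol at B3LYP-D3(BJ)/def2-TZVP, 14.8 kcal/mol at ωB97X-D/def2-TZVP and 13.6 kcal/mol at ωB97M-V/def2-TZVP. One at a time, set against B3LYP-D3(BJ)/def2-SVP, B3LYP-D3(BJ)/def2-TZVP//B3LYP-D3(BJ)/def2-SVP raises the barrier, counted from the separated molecules, by 6.0 kcal/mol, both in electronic energy in the gas phase. In the same way, set against B3LYP-D3(BJ)/def2-SVP, ωB97X-D/def2-TZVP//B3LYP-D3(BJ)/def2-SVP raises the barrier, counted from the separated molecules, by 9.2 kcal/mol, both in electronic energy in the gas phase.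

Where does the step lead? The path ends with a reaction energy of -48.9 kcal/mol in electronic energy between the minima at the two ends of the path at ωB97M-V/def2-TZVP//B3LYP-D3(BJ)/def2-SVP in the gas phase. The step also carries a reaction energy of -45.3 kcal/mol in electronic energy between the minima at the two ends of the path at B3LYP-D3(BJ)/def2-SVP in the gas phase. The separate molecules carry a reaction energy of -54.9 kcal/mol in electronic energy between the separate, relaxed molecules of the two sides at ωB97M-V/def2-TZVP//B3LYP-D3(BJ)/def2-SVP in the gas phase. The blind forecast of -30.0 kcal/mol for the reaction energy in electronic energy between the separate, relaxed molecules of the two sides at ωB97M-V/def2-TZVP//B3LYP-D3(BJ)/def2-SVP in the gas phase was 24.9 kcal/mol too high.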